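A forecaster working blind on this step could see the structures, the bonds that change, the level and the medium, and it could see no number from the calculation. In the drawn reaction, partner A is `O=[C:4]=[CH:5]Cl`, which bears C4 and C5, and partner B is `[O:2]=[CH:6]C(F)F`, which bears O2 and C6. The chlorine sits on C5, and the difluoromethyl group sits on C6. Two bonds form, C5-C6 and C4-O2, while C5-C4 and C6-O2 each drop to a single bond. The product is drawn as a four-membered ring. The second oxygen stays on C4, outside that ring, as a carbonyl oxygen.

From these drawings alone, the forecaster reasoned that O2 would be the nucleophilic end and would attack C4 as the electrophilic centre. It thought that C4-O2 should be partly formed at the transition state, and it expected C5-C6 to be still long there. The chlorine on C5 was expected to make C4 a stronger electrophile and to lower the barrier for the attack by O2. The difluoromethyl group on C6 was expected to weaken O2 as a nucleophile and to raise that barrier. The forecaster argued that the aldehyde oxygen would be a weak nucleophile and that the gas phase would offer a polar transition state no stabilization. It concluded that the average progress of the two forming bonds should sit midway between the partners and the ring, so the transition state would be central.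

The calculation locates a saddle point with a single imaginary frequency of 352i cm-1, and the path runs in one stage. The optimised structure has C5-C6 at 2.53 Å at the transition state. The forecast of 2.30 Å for C5-C6 is 0.23 Å shorter than the calculated value. The other forming bond appears in that same structure, with C4-O2 at 1.62 Å. The forecast of 1.80 Å for C4-O2 is 0.18 Å longer than the calculated value. The finished ring has C5-C6 at 1.54 Å at the product end of the path and C4-O2 at 1.38 Å.

Lengths are one measure of the bonds, and electronic structure offers another. As for the conventions of what comes next, the charges are IAO charges and the bond orders are of Wiberg's kind, in the IAO basis, at B3LYP-D3(BJ)/def2-SVP. The calculation assigns a C5-C6 bond order of 0.30 at the transition state and a C4-O2 bond order of 0.59. The two bonds drawn double in the partners carry a C5-C4 bond order of 1.32 and a C6-O2 bond order of 1.42. Expressed as progress, C5-C6 has made 31% of its change in bond order, and C4-O2 has made 57% of its change in bond order. On average the two forming bonds stand at 44% of their change in bond order, with a synchronicity of 0.70 at the transition state. A further view comes from the motion across the saddle point. Of the stretching of the two forming bonds in the imaginary mode, C4-O2 makes up 66%. C4-O2 is further along than C5-C6 at the transition state. On the position of the saddle point along the path, the blind forecast that the transition state would be central holds: the saddle point is central. Charge passes between the two molecules as well: partner A has taken up 0.09 e of charge at the transition state, and partner B has given up 0.09 e of charge at the transition state.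

The energies of the step remain. Barriers are counted from the complex of the two partners; unless something else is named they are given in electronic energy, in the gas phase, at ωB97M-V/def2-TZVP//B3LYP-D3(BJ)/def2-SVP. Reshaping the molecules comes at a price, and the calculation has 29.1 kcal/mol of electronic energy to distort partner A into its transition-state shape at B3LYP-D3(BJ)/def2-SVP in the gas phase. The second price is 6.8 kcal/mol of electronic energy to distort partner B into its transition-state shape at B3LYP-D3(BJ)/def2-SVP in the gas phase. The contact between the two shapes brings an electronic interaction energy of -14.2 kcal/mol between the two distorted partners at the transition state at B3LYP-D3(BJ)/def2-SVP in the gas phase. For the step as a whole, the computed result is a reaction energy of -37.3 kcal/mol in electronic energy between the minima at the two ends of the path at ωB97M-V/def2-TZVP//B3LYP-D3(BJ)/def2-SVP in the gas phase. A first figure for the climb is a 21.8 kcal/mol barrier in electronic energy above the separated molecules at B3LYP-D3(BJ)/def2-SVP in the gas phase. Under the convention stated above, the step has a 30.6 kcal/mol barrier in electronic energy above the complex of the two partners at ωB97M-V/def2-TZVP//B3LYP-D3(BJ)/def2-SVP in the gas phase. The blind forecast of 24.0 kcal/mol for the barrier in electronic energy above the complex of the two partners at ωB97M-V/def2-TZVP//B3LYP-D3(BJ)/def2-SVP in the gas phase lies 6.6 kcal/mol under the calculated value.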